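`N#CC[N:9]=[N+:8]=[N-:1].COC[CH:2]=[C:7](C)C`

Five atoms make up the ring in which the bonds change: N9, N8 and N1 from the azide, C2 and C7 from the alkene. The reaction as drawn is `N#CC[N:9]=[N+:8]=[N-:1].COC[CH:2]=[C:7](C)C>>COC[C@@H:2]1[N:1]=[N:8][N:9](CC#N)[C:7]1(C)C`. As drawn, from left to right, this step is a 1,3-dipolar cycloaddition of an azide to an alkene.

On the left-hand side, the azide is a chain of three nitrogens, N9, N8 and N1, with a formal positive charge on N8 and a formal negative charge on N1. N9 stands at one end of the chain and carries a methylene group, which in turn bears the cyano group. N1 stands at the other end and carries no further substituent. In the alkene, C7 bears two methyl groups, while C2 bears one hydrogen and a methoxymethyl group. The drawn product holds a five-membered ring with three nitrogens in a row. Two bonds form, N9-C7 and N1-C2. N9-N8 drops to a single bond, and C7-C2 drops to a single bond. N8 and N1 are joined by a double bond in the drawing of each side. C2 is a stereocentre as drawn in the product, and C7 keeps its two methyl groups. The cyano group and the methoxymethyl group stand outside the ring.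

For the path itself, here the level is B3LYP-D3(BJ)/def2-SVP in the gas phase, energies are told in electronic energy and a barrier is measured from the complex of the two partners, save where something else is named. Bond orders are Wiberg bond orders in the IAO basis.

Where on the path does the transition state lie? 39% of the stretch of the path in which the bonds change lies before the transition state. How far have the forming bonds N9-C7 and N1-C2 moved in bond order at that saddle point? At the transition state the two forming bonds stand, on average, at 31% of their change in bond order; under 40% counts as early and over 60% as late, so it is early; the per cent of the stretch measures something else, the place on the way. Along the path the bonds change in one stage.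

How high does the path stand at the transition state? The saddle point carries a barrier of 17.1 kcal/mol at B3LYP-D3(BJ)/def2-SVP in the gas phase, in electronic energy, above the complex of the two partners. The same geometry carries a barrier of 21.3 kcal/mol at ωB97M-V/def2-TZVP//B3LYP-D3(BJ)/def2-SVP in the gas phase, in electronic energy, above the complex of the two partners.

The atom pairs to watch on the far side of the saddle point are N9 with C7 and N1 with C2. 48% of the way along the stretch of the path in which the bonds change, the electronic energy at B3LYP-D3(BJ)/def2-SVP in the gas phase lies 16.3 kcal/mol above the complex of the two partners; N9-C7 measures 2.17 Å (bond order 0.35), N1-C2 measures 2.03 Å (0.48). Again the eye goes to N9-C7 and N1-C2. 97% of the way along that stretch, the energy lies at -14.1 kcal/mol; N9-C7 measures 1.66 Å (bond order 0.84), N1-C2 measures 1.53 Å (0.95).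

The path goes on beyond the point at 97% of that stretch: the energy there is still 11.9 kcal/mol above the minimum at the product end of the path. The calculation gives a -26.0 kcal/mol reaction energy at B3LYP-D3(BJ)/def2-SVP in the gas phase, in electronic energy, between the minima at the two ends of the path.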